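Student: How does the hydrogen get from one molecule to the other here, and how high is the hill on the way?

Let us read the drawings before anything else. One molecule is `C/C=C\C`, with labels `C/[CH:6]=[CH:1]\C`: C6 and C1 are joined by a double bond, and each of them carries one methyl group and one hydrogen. The other molecule is `CC(C)=CN`, with labels `C[C:5](=[CH:7]N)[CH3:8]`. Its double bond joins C5 and C7. C7 bears the amino group and one hydrogen, while C5 bears two methyl groups. One of those methyl carbons is C8, and one of its hydrogens is H8. The product is `C=C(C)C(N)C(C)CC`.

Comparing the two sides tells us what has to happen. C7-C6 forms, H8-C1 forms, and C8-H8 breaks. C8-C5 rises to a double bond, C5-C7 drops to a single bond, and C6-C1 drops to a single bond. The reacting atoms H8, C1, C6, C7, C5 and C8 form a ring of six atoms at the transition state.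

What would one expect from the structures alone? A forecaster who saw no numbers reasoned that one cyclic arrangement could carry all the changes, so the path should run in a single continuous stage. The forecaster thought that the amino group should help by pushing electrons toward C7, a premise that is probably mistaken, since an enamine's nitrogen enriches the far carbon, here C5. It reasoned that the alkene partner has nothing to draw those electrons in, so the climb was expected to be demanding. For the hydrogen, the forecaster argued that C8-H8 would have to stretch before H8 could engage C1. The forecaster judged that a pi bond would be traded for a sigma bond at little net change in energy, so the transition state should lie near the middle of the path.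

Now we walk the path, and two conventions come with us. For the energies, barriers are counted from the complex of the two partners; unless something else is named they are given in electronic energy, in the gas phase, at B3LYP-D3(BJ)/def2-SVP. For the bonds, by bond order is meant the Wiberg bond order in the IAO basis, by charge the IAO charge.

Look at the start of the stretch, at where H8 stands between its two carbons and at the gap between C7 and C6: at 1% of the stretch of the path in which the bonds change the electronic energy at B3LYP-D3(BJ)/def2-SVP in the gas phase is 16.1 kcal/mol above the complex of the two partners, with H8-C1 at 1.97 Å (bond order 0.04), C7-C6 at 2.52 Å (0.05), C8-H8 at 1.10 Å (0.89).

How high is the top? The calculation finds a barrier of 37.5 kcal/mol in electronic energy above the complex of the two partners at B3LYP-D3(BJ)/def2-SVP in the gas phase. On the same geometries the second method yields a barrier of 43.1 kcal/mol in electronic energy above the complex of the two partners at ωB97M-V/def2-TZVP//B3LYP-D3(BJ)/def2-SVP in the gas phase. On the height, the blind forecast of 32.0 kcal/mol for the barrier in electronic energy above the complex of the two partners at B3LYP-D3(BJ)/def2-SVP in the gas phase came out 5.5 kcal/mol too low.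

Where does that top lie? The transition state lies at 42% of the stretch of the path in which the bonds change. The blind forecast that the transition state would be central holds: judged by how far the bond changes have come, the transition state is central.

Next, keep your eye on the same three bonds on the product side of the top: at 74% of the stretch of the path in which the bonds change the electronic energy at B3LYP-D3(BJ)/def2-SVP in the gas phase is 20.8 kcal/mol above the complex of the two partners, with H8-C1 at 1.12 Å (bond order 0.85), C7-C6 at 1.95 Å (0.75), C8-H8 at 1.82 Å (0.08).

Does the hydrogen let go of C8 before it takes hold of C1? At the top itself, C8-H8 and H8-C1 are about equally far along at the transition state. As to the sequence, the blind forecast that C8-H8 would change before H8-C1 along the path stays open: the calculation does not settle it.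

That leaves the shape of the path as a whole. The forecast that the path would run in one stage holds: along the path the bonds change in one stage.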